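Start at the reactant end of the path and read the drawing with me: `C=C/[CH:5]=[N+:2](/C)[O-:1].FC(F)(F)C[C:6]#[CH:3]>>C=C[C@H:5]1[N:2](C)[O:1][C:6](CC(F)(F)F)=[CH:3]1`. The step drawn here, read from left to right, is a 1,3-dipolar cycloaddition of a nitrone to an alkyne.

Look at the left-hand molecule. You have a chain of three atoms, O1, N2 and C5. O1 bears the formal negative charge. N2 bears the formal positive charge and a methyl group, and it is joined to C5 by a double bond. C5 holds one hydrogen and a vinyl group. Now take the right-hand molecule. C3 is the terminal carbon of a triple bond and holds one hydrogen. C6, the other carbon of that triple bond, carries a methylene group, and this leads on to the trifluoromethyl group.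

Now read the other side of the arrow. The product has a ring of five atoms. Two bonds form, C5-C3 and O1-C6. C5-N2 drops to a single bond. C3-C6, drawn triple on the left, is drawn double on the right. The formal charges on O1 and N2 are gone. Count the neighbours and you can check the drawing for yourself: C5 now holds N2, C3, the vinyl group and its hydrogen; C3 holds C5, C6 and its hydrogen; C6 holds O1, C3 and the methylene group. The double bond of the vinyl group is drawn alike on both sides.

Fix the terms for the walk along the path. Unless something else is named, barriers are counted from the complex of the two partners and given in electronic energy, in the gas phase, at B3LYP-D3(BJ)/def2-SVP. The bond orders are of Wiberg's kind, in the IAO basis and the charges are IAO charges.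

Take the pairs C5 and C3, O1 and C6, and keep your eye on them along the path. The point at 26% of the stretch of the path in which the bonds change has an electronic energy at B3LYP-D3(BJ)/def2-SVP in the gas phase of 15.8 kcal/mol above the complex of the two partners, with 2.40 Å for C5-C3 (bond order 0.15), 2.23 Å for O1-C6 (0.17).

Where does the transition state lie? The transition state comes at 43% of the stretch of the path in which the bonds change.

How far have the bond changes come there? Judged by how far the bond changes have come at the transition state, 33% on average (under 40% early, over 60% late), the transition state is early; the per cent of the stretch says where it lies on the way, which is another measure.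

And how high is the barrier? The calculation finds an 18.8 kcal/mol barrier above the complex of the two partners, in electronic energy at B3LYP-D3(BJ)/def2-SVP in the gas phase, and beside it stands a 19.1 kcal/mol barrier above the complex of the two partners, in electronic energy at ωB97M-V/def2-TZVP//B3LYP-D3(BJ)/def2-SVP in the gas phase.

The path has a single stage.

So what do C5-C3 and O1-C6 look like once you go on beyond the transition state? The point at 76% of the stretch of the path in which the bonds change has an electronic energy at B3LYP-D3(BJ)/def2-SVP in the gas phase of 1.1 kcal/mol below the complex of the two partners, with 1.78 Å for C5-C3 (bond order 0.80), 1.71 Å for O1-C6 (0.76). The point at 76% of that stretch is not the path's end: its energy stands 33.2 kcal/mol above the minimum at the product end of the path. The step has a reaction energy that comes to -34.3 kcal/mol between the minima at the two ends of the path, in electronic energy at B3LYP-D3(BJ)/def2-SVP in the gas phase.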